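In the nitrone `c1ccc([N+:1](=[CH2:2])[O-:3])cc1`, N1 bears a phenyl ring and a formal positive charge, O3 bears a formal negative charge, and C2 is a methylene end with two hydrogens. In the alkene `NC(=O)[CH:5]=[CH2:4]`, C5 carries one hydrogen and the amide group, attached through its carbonyl carbon, and C4 is a methylene end with two hydrogens. The reaction as drawn is `c1ccc([N+:1](=[CH2:2])[O-:3])cc1.NC(=O)[CH:5]=[CH2:4]>>NC(=O)[C@H:5]1[CH2:2][N:1](c2ccccc2)[O:3][CH2:4]1`. The step drawn here, read from left to right, is a 1,3-dipolar cycloaddition of a nitrone to an alkene.

Three atoms of the nitrone take part, C2, N1 and O3, and two of the alkene, C5 and C4. Two bonds form between the partners: C2-C5 joins the methylene carbon of the nitrone to the amide-bearing carbon of the alkene, and O3-C4 joins the nitrone oxygen to the methylene end of the alkene. Within the nitrone, C2-N1 drops to a single bond. Within the alkene, C5-C4 drops to a single bond. The phenyl ring on N1 and the amide group on C5 keep their attachments, and their bonds stand outside the set that changes.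

The product `NC(=O)[C@H:5]1[CH2:2][N:1](c2ccccc2)[O:3][CH2:4]1` holds a new five-membered ring made up of C5, C2, N1, O3 and C4, in which nitrogen and oxygen are directly bonded. N1 and O3 are now formally neutral, and C5 is a stereocentre bearing the amide group and one hydrogen. The transition state of this step has the exo shape, with the amide carbonyl group s-trans to the reacting C5-C4 double bond.

Both barriers are electronic energies in the gas phase, counted from the complex of the two partners, on geometries from B3LYP-D3(BJ)/def2-SVP. Counted from the separated molecules this step's barrier at B3LYP-D3(BJ)/def2-SVP is 1.3 kcal/mol: the two first bind to a complex 12.4 kcal/mol below them, and it is from that complex that the climb to the saddle point starts; so the barriers here count from it. The depth of the complex is no sharp number here: in a double-zeta basis close partners borrow each other's basis functions, and that lowers both the complex and the transition state by a few kcal/mol against the separated molecules. 13.7 kcal/mol at B3LYP-D3(BJ)/def2-SVP, 15.0 kcal/mol at ωB97M-V/def2-TZVP: this step's barrier moves by +1.3 kcal/mol between the two. That move has a median of +2.8 kcal/mol in its class (386 steps computed alike) and runs from +1.4 kcal/mol to +4.1 kcal/mol in eight of ten: this step lies under the lower end of that span. What to allow for on a next step of this class computed alike: 1.4 kcal/mol around the barrier at B3LYP-D3(BJ)/def2-SVP with the class's median added, as in eight of ten or more of these steps. For this step the sum did not come within the allowance: 16.5 kcal/mol, 1.5 kcal/mol from its barrier at ωB97M-V/def2-TZVP; without the median added the miss is 1.3 kcal/mol; this step is one of the 386 steps counted.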